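In `CCOc1cc[c:6]([O:5]/[C:3](=[N:1]/C)C(F)(F)F)cc1` the ring carries an ethoxy group para to C6, and C6 bears O5. O5 is joined to C3, which carries a trifluoromethyl group and a double bond to N1, and N1 bears a methyl group. As drawn, the step is `CCOc1cc[c:6]([O:5]/[C:3](C(F)(F)F)=[N:1]/C)cc1>>CCOc1cc[c:6]([N:1](C)[C:3](C(F)(F)F)=[O:5])cc1`. As drawn, from left to right, this step is a Chapman rearrangement. C6-N1 forms and C6-O5 breaks, while O5-C3 rises to a double bond and C3-N1 drops to a single bond.

The forecaster pictured N1 attacking C6 in one concerted move. It reasoned that attack at this unactivated ring carbon would be costly. It argued that the ethoxy group would make C6 a poorer electrophile. It also thought that the trifluoromethyl group would lower the nucleophilicity of N1. The forecaster judged that both groups would push against the step. The forecaster expected a downhill step because an amide should be more stable than its imidate isomer. It reasoned that the trifluoroacetyl group would leave this preference in place.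

How high the climb lies is the next question. Energies are given in electronic energy at ωB97M-V/def2-TZVP//B3LYP-D3(BJ)/def2-SVP in the gas phase, unless something else is named, and a barrier is counted from the reactant at its lowest located minimum. The calculation arrives at a barrier in electronic energy above the reactant at its lowest located minimum at ωB97M-V/def2-TZVP//B3LYP-D3(BJ)/def2-SVP in the gas phase that comes to 46.1 kcal/mol. The blind forecast of 40.0 kcal/mol for the barrier in electronic energy above the reactant at its lowest located minimum at ωB97M-V/def2-TZVP//B3LYP-D3(BJ)/def2-SVP in the gas phase came out 6.1 kcal/mol too low.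

The same saddle point can be quoted in other kinds of energy. Zero-point vibration comes next, with a barrier in electronic energy with zero-point energy above the reactant at its lowest located minimum at ωB97M-V/def2-TZVP//B3LYP-D3(BJ)/def2-SVP in the gas phase that comes to 44.3 kcal/mol. Enthalpy then brings a barrier in enthalpy above the reactant at its lowest located minimum at ωB97M-V/def2-TZVP//B3LYP-D3(BJ)/def2-SVP in the gas phase that comes to 44.3 kcal/mol. The harmonic treatment of vibrations yields a barrier in free energy (harmonic, 1 atm) above the reactant at its lowest located minimum at ωB97M-V/def2-TZVP//B3LYP-D3(BJ)/def2-SVP in the gas phase that comes to 44.7 kcal/mol. The treatment of low modes after Grimme yields a barrier in free energy (low modes after Grimme, 1 atm) above the reactant at its lowest located minimum at ωB97M-V/def2-TZVP//B3LYP-D3(BJ)/def2-SVP in the gas phase that comes to 44.5 kcal/mol. The standard state of a free energy for dissolved species is the reference concentration at which each species is counted. On that reference the harmonic treatment has a barrier in free energy (harmonic, 1 M) above the reactant at its lowest located minimum at ωB97M-V/def2-TZVP//B3LYP-D3(BJ)/def2-SVP in the gas phase that comes to 44.7 kcal/mol. The low-mode treatment on the same reference has a barrier in free energy (low modes after Grimme, 1 M) above the reactant at its lowest located minimum at ωB97M-V/def2-TZVP//B3LYP-D3(BJ)/def2-SVP in the gas phase that comes to 44.5 kcal/mol.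

The choice of method can be varied on fixed structures. Keeping the structures of the saddle point and of the minima on both sides as B3LYP-D3(BJ)/def2-SVP gave them, the barrier in electronic energy above the reactant at its lowest located minimum in the gas phase is 45.8 kcal/mol at B3LYP-D3(BJ)/def2-SVP, 43.9 kcal/mol at B3LYP-D3(BJ)/def2-TZVP, 49.9 kcal/mol at M06-2X/6-311+G(d,p) and 46.1 kcal/mol at ωB97M-V/def2-TZVP. As for the shifts, going from B3LYP-D3(BJ)/def2-SVP to B3LYP-D3(BJ)/def2-TZVP//B3LYP-D3(BJ)/def2-SVP, in electronic energy in the gas phase, lowers the barrier, counted from the reactant at its lowest located minimum, by 1.9 kcal/mol. Going from B3LYP-D3(BJ)/def2-SVP to M06-2X/6-311+G(d,p)//B3LYP-D3(BJ)/def2-SVP, in electronic energy in the gas phase, raises the barrier, counted from the reactant at its lowest located minimum, by 4.1 kcal/mol.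

There remains the place where the step leads. The path ends with a reaction energy in electronic energy between the minima at the two ends of the path at ωB97M-V/def2-TZVP//B3LYP-D3(BJ)/def2-SVP in the gas phase that comes to -18.6 kcal/mol. The two ends also show a reaction energy in electronic energy between the minima at the two ends of the path at B3LYP-D3(BJ)/def2-SVP in the gas phase that comes to -19.8 kcal/mol. The reaction also has a reaction energy in electronic energy between the separate, relaxed molecules of the two sides at ωB97M-V/def2-TZVP//B3LYP-D3(BJ)/def2-SVP in the gas phase that comes to -22.7 kcal/mol. The blind forecast of -17.0 kcal/mol for the reaction energy in electronic energy between the separate, relaxed molecules of the two sides at ωB97M-V/def2-TZVP//B3LYP-D3(BJ)/def2-SVP in the gas phase came out 5.7 kcal/mol too high.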